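Student: In `C/[C:5](=[C:9](\[O-:4])[CH2:1]C)[NH+:7]=[CH2:6]>>C[C:5](=[C:9]=[O:4])[NH:7][CH2:6][CH2:1]C`, how does the carbon C1 get from C9 over to C6, and what does the trip cost?

Start with the bonds. C6-C1 forms and C1-C9 breaks. Those are the two changes that the drawn structures demand, and both involve the same migrating carbon, C1, which carries the rest of its ethyl group along with it.

Look at the reactant, `C/[C:5](=[C:9](\[O-:4])[CH2:1]C)[NH+:7]=[CH2:6]`. C9 bears the negatively charged oxygen O4 and the methylene carbon C1, and it is joined by a double bond to C5. C5 carries a methyl group and the positively charged nitrogen N7, and N7 ends in the methylene carbon C6. In the product, `C[C:5](=[C:9]=[O:4])[NH:7][CH2:6][CH2:1]C`, C1 sits on C6, so the nitrogen now holds a propyl chain and a hydrogen. C6-N7 drops to a single bond. C9-O4 rises to a double bond. What remains at C9 is a carbon with two double bonds, one to C5 and one to O4.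

That leaves three questions. How do the two bonds to C1 stand at points along the way? Where on the path does the transition state lie? How high is the barrier?

Two conventions are needed to follow the path. On the bonds, the bond orders are of Wiberg's kind, in the IAO basis and the charges are IAO charges. On the energies, what follows is electronic energy at B3LYP-D3(BJ)/def2-SVP in the gas phase wherever nothing else is named, with each barrier counted from the minimum at the reactant end of the path.

Now walk from the reactant end. The thing to watch on the way up is C1 and its distance to each of its two partners, C9 and C6. 25% into the stretch of the path in which the bonds change, the electronic energy at B3LYP-D3(BJ)/def2-SVP in the gas phase stands at 36.4 kcal/mol above the minimum at the reactant end of the path; C6-C1 is 2.37 Å long (bond order 0.11), C1-C9 is 1.85 Å long (0.76).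

Next comes the top of the profile, so ask where it lies. In the calculation the transition state lies at 52% of the stretch of the path in which the bonds change, and judged by how far the bond changes have come, the transition state is central. As for the shape of the whole event, along the path the bonds change in one stage.

You can also ask of each bond separately where it reaches its own midpoint. For the new bond, C6-C1 is half changed at 57% of the stretch of the path in which the bonds change. For the old one, C1-C9 is half changed at 48% of that stretch.

Then move on to the product side of the summit and look at the same two distances around C1 again. 73% into the stretch of the path in which the bonds change, the electronic energy at B3LYP-D3(BJ)/def2-SVP in the gas phase stands at 39.2 kcal/mol above the minimum at the reactant end of the path; C6-C1 is 1.97 Å long (bond order 0.73), C1-C9 is 2.27 Å long (0.17).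

What remains is your question about the cost. The top of this path corresponds to a 47.6 kcal/mol barrier in electronic energy above the minimum at the reactant end of the path at B3LYP-D3(BJ)/def2-SVP in the gas phase. A single-point energy on the same geometries yields a 45.2 kcal/mol barrier in electronic energy above the minimum at the reactant end of the path at ωB97M-V/def2-TZVP//B3LYP-D3(BJ)/def2-SVP in the gas phase.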